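I have one drawing in front of me: `C[CH2:6][OH:3].FC(F)(F)[C:9](c1ccco1)=[O:4]>>C[CH:6]=[O:3].FC(F)(F)[C@H:9](c1ccco1)[OH:4]`. The forecaster pictured a hydride shift from C6 to C9 in the same motion as a proton shift from O3 to O4. The step drawn here, read from left to right, is an uncatalysed transfer of two hydrogens from an alcohol to a carbonyl group. Partner A is `C[CH2:6][OH:3]`, which bears O3, H6, C6 and H3, and partner B is `[O:4]=[C:9](c1ccco1)C(F)(F)F`, which bears O4 and C9.

Now I read the drawing myself. C6 carries a methyl group, H6 and O3. O3 carries H3. C9 carries a trifluoromethyl group, a furan ring and O4. On the right of the arrow, the former H6 is bonded to C9 and the former H3 is bonded to O4. H6-C6 and O3-H3 must break. H6-C9 and H3-O4 must form. C6-O3 rises to a double bond. C9-O4 drops to a single bond. That much the structures fix.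

Back to the forecaster. The forecaster reasoned that the trifluoromethyl group should make C9 an unusually good hydride acceptor. It argued that the furan ring would do little to slow the hydride attack. The forecaster judged that O3 would have to lose its proton while C6 lost the hydride, and that this should be costly with no base or metal to help. It reasoned that two bonds breaking and two forming should leave charge separation at the saddle point. The forecaster thought the activated ketone should bring the barrier down from the range of plain ketones. It concluded that these pulls should settle on one figure for the barrier.

Then the geometry. The forecaster expected H6 to sit roughly midway between C6 and C9. It reasoned that a mildly downhill step should keep H6 slightly closer to C6. The forecaster expected H6-C9 to be the longer of the two partial bonds. It concluded that the transition state would be central.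

I set all that down and open the calculation. I begin with the hydrogen leaving C6. The computed path shows an H6-C6 distance of 1.11 Å at the reactant end of the path and then an H6-C6 distance of 1.35 Å at the transition state. The forecast of 1.32 Å for H6-C6 proved 0.03 Å too short, which counts as a hit.

Same hydrogen, other carbon. Along this bond I find an H6-C9 distance of 1.11 Å at the product end of the path and an H6-C9 distance of 1.34 Å at the transition state. The forecast of 1.38 Å for H6-C9 proved 0.04 Å too long, which counts as a hit.

Now H3, the hydrogen on oxygen. The optimised structures give an O3-H3 distance of 0.97 Å at the reactant end of the path and an O3-H3 distance of 1.17 Å at the transition state. On the receiving oxygen I see an H3-O4 distance of 1.22 Å and an H3-O4 distance of 0.98 Å at the product end of the path.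

The motion itself comes next. The transition state carries a single imaginary frequency of 1448i cm-1. Of the stretching of the four forming and breaking bonds in the imaginary mode, H3-O4 makes up 31%, and of the stretching of the four forming and breaking bonds in the imaginary mode, O3-H3 makes up 29%. Now the carbon side. Of the stretching of the four forming and breaking bonds in the imaginary mode, H6-C9 makes up 20%, and of the stretching of the four forming and breaking bonds in the imaginary mode, H6-C6 makes up 20%.

Bond orders are my next tool. The charges are IAO charges and the bond orders are of Wiberg's kind, in the IAO basis, at B3LYP-D3(BJ)/def2-SVP. So how far has each bond come? On the breaking side, the bond order of H6-C6 at the transition state, 0.45, and that of O3-H3, 0.46, are about the same. On the forming side, the bond order of H6-C9 at the transition state, 0.46, and that of H3-O4, 0.41, are about the same. On average the four forming and breaking bonds stand at 51% of their change in bond order at the transition state. I also note a synchronicity of 0.99 at the transition state. The blind forecast that the transition state would be central holds: this is a central transition state.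

Charge is the other thing I can read here. Partner A has given up 0.27 e of charge at the transition state, and partner B has taken up 0.27 e of charge at the transition state. I note the shape of the path too. The path has a single stage.

Now the height of the climb. What follows is free energy (low modes after Grimme, 1 atm) at ωB97M-V/def2-TZVP on geometries from B3LYP-D3(BJ)/def2-SVP in the gas phase, with each barrier counted from the complex of the two partners, wherever nothing else is named. I start from what the shapes cost. The electronic distortion energy of partner A at B3LYP-D3(BJ)/def2-SVP in the gas phase, 45.6 kcal/mol, is larger than that of partner B, 15.8 kcal/mol.

One question remains. How high is the barrier above the complex of the two partners? One set of structures, the saddle point and the minima on both sides as optimised at B3LYP-D3(BJ)/def2-SVP, gives a barrier in free energy (low modes after Grimme, 1 atm) above the complex of the two partners in the gas phase of 23.6 kcal/mol at B3LYP-D3(BJ)/def2-SVP, 28.2 kcal/mol at M06-2X/6-31G(d), 26.9 kcal/mol at M06-2X/def2-TZVP, 20.3 kcal/mol at PBE0-D3(BJ)/def2-SVP and 28.1 kcal/mol at ωB97M-V/def2-TZVP. The blind forecast of 32.0 kcal/mol for the barrier in free energy (low modes after Grimme, 1 atm) above the complex of the two partners at ωB97M-V/def2-TZVP//B3LYP-D3(BJ)/def2-SVP in the gas phase proved 3.9 kcal/mol too high.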